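Task: trace the reaction `F[C:4]F.C[C:9](C)=[CH:6]C=O>>C[C:9]1(C)[C:4](F)(F)[C@H:6]1C=O` along its path from the reactant end to the product end, and state where the transition state lies and how high the barrier is.

Two bonds have to be made, C4-C9 and C4-C6, and no bond is drawn as breaking. C9-C6 drops to a single bond.

The partners bring these atoms as follows. In `F[C:4]F` the carbon C4 carries two fluorine atoms and has no other neighbour. In `C[C:9](C)=[CH:6]C=O` the carbon C9 carries two methyl groups, the carbon C6 carries one hydrogen and the aldehyde group, and a double bond joins C9 to C6. In `C[C:9]1(C)[C:4](F)(F)[C@H:6]1C=O` the atom C4 still holds both fluorine atoms and is also bonded to C9 and to C6. C9 keeps its two methyl groups, C6 keeps its hydrogen and its aldehyde group, and the link between C9 and C6 remains. The ring in the drawn product has three members. The aldehyde group itself is drawn alike on both sides.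

As drawn, from left to right, this step is an addition of a singlet carbene to an alkene (cyclopropanation).

The transition state of this step has the s-cis shape: the non-reacting carbonyl group on C6 has its oxygen on the same side of its bond to C6 as the double bond C9-C6. The path has a single stage.

Energies enter here: unless something else is named, barriers are counted from the complex of the two partners and given in electronic energy, in the gas phase, at B3LYP-D3(BJ)/def2-SVP. Distances come with bond orders, and the bond orders are of Wiberg's kind, in the IAO basis.

Where does the transition state lie? The transition state lies at 35% of the stretch of the path in which the bonds change. The atom to look at there is C4, with its two distances to C9 and C6: the point at 35% of the stretch of the path in which the bonds change has an electronic energy at B3LYP-D3(BJ)/def2-SVP in the gas phase of 6.1 kcal/mol above the complex of the two partners, with 2.04 Å for C4-C9 (bond order 0.37), 2.52 Å for C4-C6 (0.28).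

How high is the barrier? The calculation finds a barrier that comes to 6.1 kcal/mol above the complex of the two partners, in electronic energy at B3LYP-D3(BJ)/def2-SVP in the gas phase. Beside it stands a barrier that comes to 11.3 kcal/mol above the complex of the two partners, in electronic energy at ωB97M-V/def2-TZVP//B3LYP-D3(BJ)/def2-SVP in the gas phase.

Is the transition state early or late? At the transition state the two forming bonds stand, on average, at 34% of their change in bond order; under 40% counts as early and over 60% as late, so it is early; the per cent of the stretch measures something else, the place on the way.

Another bond to keep in view is C9-C6, drawn double on the reactant side and single on the product side.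

How do C4-C9 and C4-C6 stand near the close of the stretch in which the bonds change? The point at 99% of the stretch of the path in which the bonds change has an electronic energy at B3LYP-D3(BJ)/def2-SVP in the gas phase of 38.5 kcal/mol below the complex of the two partners, with 1.48 Å for C4-C9 (bond order 0.98), 1.69 Å for C4-C6 (0.79).

At 99% of that stretch the path is not yet at its end: the energy there lies 8.3 kcal/mol above the minimum at the product end of the path. The step has a -46.8 kcal/mol reaction energy between the minima at the two ends of the path, in electronic energy at B3LYP-D3(BJ)/def2-SVP in the gas phase.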